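`c1coc(-c2cn[c:7]([N:9]=[N+:8]=[N-:5])[n:1]c2)n1`

One bond has to be made here, N1-N5, and none has to be broken. The step as drawn is `c1coc(-c2cn[c:7]([N:9]=[N+:8]=[N-:5])[n:1]c2)n1>>c1coc(-c2cn[c:7]3[n:9][n:8][n:5][n:1]3c2)n1`. As drawn, from left to right, this step is an azide-tetrazole ring closure.

Start with the left side of the arrow. A six-membered ring holds two nitrogens and four carbons, and it carries two groups: an azide group on C7 and, on the carbon across the ring, a five-membered ring with one oxygen and one nitrogen. C7 stands between the ring nitrogen N1 and a second ring nitrogen that carries no label. The azide chain runs from C7 through N9 and N8 to N5. As drawn, N8 has a formal positive charge and N5 a formal negative one. N1 is bonded to C7 and N5 is the open end of the chain, so joining N5 to N1 closes a ring. The labelled atoms are five: C7, N1, N9, N8 and N5. Every other atom keeps the neighbours it has on the left.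

On the right side of the arrow the formal charges are gone, and a five-membered ring of four nitrogens and one carbon shares one edge with the six-membered ring. The ring with the oxygen looks the same on both sides, and none of its atoms carries a label.

That leaves several things open. How high does the path go on the way to joining N5 and N1? Where along the way does the transition state lie? At what place is the new bond half made? And how do the two ends of the path stand to each other?

Energies are given in electronic energy at B3LYP-D3(BJ)/def2-SVP in the gas phase, unless something else is named, and a barrier is counted from the minimum at the reactant end of the path. In what comes, the charges are IAO charges and the bond orders are of Wiberg's kind, in the IAO basis. The thing to watch along the path is the gap between N1 and N5. At 3% of the stretch of the path in which the bonds change the electronic energy at B3LYP-D3(BJ)/def2-SVP in the gas phase is 17.8 kcal/mol above the minimum at the reactant end of the path, with N1-N5 at 2.38 Å (bond order 0.10).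

Now turn to the top of the path. The transition state lies at 49% of the stretch of the path in which the bonds change, and judged by how far the bond changes have come, the transition state is early. The climb comes out as a 25.0 kcal/mol barrier in electronic energy above the minimum at the reactant end of the path at B3LYP-D3(BJ)/def2-SVP in the gas phase, beside a 24.2 kcal/mol barrier in electronic energy above the minimum at the reactant end of the path at ωB97M-V/def2-TZVP//B3LYP-D3(BJ)/def2-SVP in the gas phase. The path has a single stage.

Next comes the new bond itself. N1-N5 is half changed at 59% of the stretch of the path in which the bonds change. On the product side of the top, look again at the gap between N1 and N5. At 77% of the stretch of the path in which the bonds change the electronic energy at B3LYP-D3(BJ)/def2-SVP in the gas phase is 20.2 kcal/mol above the minimum at the reactant end of the path, with N1-N5 at 1.65 Å (bond order 0.84). At 77% of that stretch the path is not yet at its end: the energy there lies 13.2 kcal/mol above the minimum at the product end of the path. The step has a reaction energy of 7.0 kcal/mol in electronic energy between the minima at the two ends of the path at B3LYP-D3(BJ)/def2-SVP in the gas phase.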